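Which bonds have to be made and which broken, by atom label, in `COC(=O)[C:9](/[CH:5]=[N:7]/c1cccc([N+](=O)[O-])c1)=[N+:1]=[N-:2]>>COC(=O)[c:9]1[cH:5][n:7](-c2cccc([N+](=O)[O-])c2)[n:2][n:1]1`?

The step drawn here, read from left to right, is a ring closure of an alpha-diazoimine to a 1,2,3-triazole.

One bond has to be made, N7-N2, and none has to be broken. Take the left side first. The reactant carries an open chain of five atoms, in the order N2, N1, C9, C5, N7. N2 is the terminal nitrogen of the diazo group and bears that group's formal negative charge; N1, the inner nitrogen, bears the formal positive charge and is double-bonded to C9. C9 carries the methyl ester group and is singly bonded to C5. C5 bears one hydrogen and is double-bonded to N7, the imine nitrogen. N7 bears a phenyl ring with a nitro group in the meta position.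

Now the right side. The product has a new ring of five atoms, three of them nitrogen and two carbon. The new bond N7-N2 closes it, joining the two ends of the chain. In the drawing of the product, C5-C9 rises to a double bond, and N7-C5 and N1-C9 each drop to a single bond. The formal charges of the diazo group are gone: N1 and N2 bear none on the right side. N7 now has three single bonds, to C5, to N2 and to the phenyl ring.

Each reaction energy is taken between the reactant and the product, each at its lowest located minimum; the energies are electronic, in the gas phase; one set of geometries, optimised at B3LYP-D3(BJ)/def2-SVP, serves both levels.

This step's reaction energy is -13.8 kcal/mol at M06-2X/def2-TZVP and -16.4 kcal/mol at ωB97M-V/def2-TZVP, a shift of -2.6 kcal/mol.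

Over 92 counted steps of this class, the median shift is -2.4 kcal/mol and eight of ten fall between -2.9 kcal/mol and -1.8 kcal/mol; this step, one of those counted, lies inside that span.

As to a further step of the class, its reaction energy at M06-2X/def2-TZVP less 2.4 kcal/mol stands for the one at ωB97M-V/def2-TZVP, with a margin of 0.6 kcal/mol, as far as that span reaches from the median; such a margin covers the move from one level to the other and says nothing of the error left at the second.

On this step: -13.8 kcal/mol less 2.4 kcal/mol gives -16.2 kcal/mol; at ωB97M-V/def2-TZVP the calculation gives -16.4 kcal/mol; the difference, 0.2 kcal/mol, is inside the margin.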